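`C1CC1[N+:8](=[CH2:7])[O-:2].C[C:5](C)=[CH:3]C(=O)C(F)(F)F`

The two reactions differ in one group: the substituent on C3 of the alkene is trifluoroacetyl in `C[C:5](C)=[CH:3]C(=O)C(F)(F)F` and trifluoromethyl in `C[C:5](C)=[CH:3]C(F)(F)F`. The dipole `C1CC1[N+:8](=[CH2:7])[O-:2]` is shared, with C7 as its methylene end, N8 as its middle atom carrying the cyclopropyl ring, and O2 as its oxygen end. In the alkene, C3 bears the varied group and C5 bears two methyl groups. For the trifluoroacetyl member, the reaction as drawn is `C1CC1[N+:8](=[CH2:7])[O-:2].C[C:5](C)=[CH:3]C(=O)C(F)(F)F>>C[C:5]1(C)[O:2][N:8](C2CC2)[CH2:7][C@H:3]1C(=O)C(F)(F)F`. Two bonds form, C7-C3 and O2-C5, and a five-membered ring closes, while C3-C5 drops to a single bond, as does C7-N8. The varied group therefore stands on an atom that gains a bond, and C5, the neighbouring atom, gains a bond as well.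

How high is the barrier in each member, and what does the transition state look like at each of the two new bonds? For the energies, unless something else is named, barriers are counted from the separated molecules and given in electronic energy, in the gas phase, at ωB97M-V/def2-TZVP//B3LYP-D3(BJ)/def2-SVP. The calculation finds that from the trifluoromethyl member to the trifluoroacetyl member the barrier in electronic energy above the separated molecules at ωB97M-V/def2-TZVP//B3LYP-D3(BJ)/def2-SVP in the gas phase goes down by 5.0 kcal/mol, from 12.7 kcal/mol to 7.7 kcal/mol. Beside it, the barrier in electronic energy above the separated molecules at B3LYP-D3(BJ)/def2-SVP in the gas phase for the trifluoroacetyl member, 4.0 kcal/mol, is lower than that for the trifluoromethyl member, 7.3 kcal/mol.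

Each transition state has its reacting atoms in a ring of five atoms; that of the trifluoromethyl member is exo, and that of the trifluoroacetyl member is exo and s-cis. The optimised structures show C7-C3 at 2.23 Å and O2-C5 at 2.09 Å at the transition state of the trifluoromethyl member and C7-C3 at 2.26 Å and O2-C5 at 1.90 Å at the transition state of the trifluoroacetyl member. In what comes next, by bond order is meant the Wiberg bond order in the IAO basis, at B3LYP-D3(BJ)/def2-SVP. Taking the bond at the carbon that carries the varied group, the two members are about the same in the C7-C3 distance and the share of its change in bond order that C7-C3 has made, all at the transition state.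

The other new bond closes at C5, the neighbour of the varied position. Here O2-C5 at the transition state of the trifluoroacetyl member, 1.90 Å, is shorter than that bond at the transition state of the trifluoromethyl member, 2.09 Å, and the share of its change in bond order that O2-C5 has made at the transition state of the trifluoromethyl member, 37%, is smaller than that at the transition state of the trifluoroacetyl member, 51%. How do the two new bonds stand against each other within the trifluoromethyl member? C7-C3 and O2-C5 are about equally far along at the transition state of the trifluoromethyl member.

Where does the step end? In the calculation, the reaction energy in electronic energy between the separate, relaxed molecules of the two sides at ωB97M-V/def2-TZVP//B3LYP-D3(BJ)/def2-SVP in the gas phase for the trifluoromethyl member, -36.8 kcal/mol, is lower than that for the trifluoroacetyl member, -33.2 kcal/mol.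

And does the O2-C5 distance at the transition state go along with the barrier here?

In this pair the lower barrier in electronic energy above the separated molecules at ωB97M-V/def2-TZVP//B3LYP-D3(BJ)/def2-SVP in the gas phase goes with the shorter O2-C5 distance at the transition state.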